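`C[C:3](=O)[C@@:9]1(C)[CH:4]=[CH:7][C:8](C(=O)C(F)(F)F)=[CH:6]1`

We start at the ring carbon C9 of `C[C:3](=O)[C@@:9]1(C)[CH:4]=[CH:7][C:8](C(=O)C(F)(F)F)=[CH:6]1>>C[C:3](=O)[C@@H:4]1[C:9](C)=[CH:6][C:8](C(=O)C(F)(F)F)=[CH:7]1`. C9 is the saturated ring carbon: it carries a methyl group and an acetyl group, and C3 is the carbonyl carbon of that acetyl group. On one side of C9 stands C4, which carries a hydrogen and is double-bonded to C7. On the other side stands C6, double-bonded to C8, and C8 carries the trifluoroacetyl group. The ring has five members. Comparing the two sides of the drawing, we see that C3-C4 forms and C3-C9 breaks. C9-C6 and C7-C8 rise to double bonds, and C4-C7 and C8-C6 drop to single bonds. As drawn, from left to right, this step is a [1,5]-sigmatropic shift of an acyl group around a cyclopentadiene ring.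

From the structures one would expect C3 to pass over the ring edge in a bridged arrangement, partly bonded to C9 and C4 at once. The forecaster reasoned that no intermediate would be involved. The forecaster argued that the acetyl carbonyl could accept electron density from the ring in that bridge, and that this should cheapen the shift. A ring made electron-poor by the trifluoroacetyl group should keep the barrier from being very low. The forecaster concluded with a single figure for that barrier. With C3 bridged, the breaking of C3-C9 and the forming of C3-C4 should run in parallel. A symmetric-looking bridge should also put the transition state near the middle of the path. The whole shift should run in a single stage with one maximum.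

Now we walk along the path, and we begin by fixing our terms. Unless something else is named, an energy here is an electronic energy at B3LYP-D3(BJ)/def2-SVP in the gas phase, and a barrier is counted from the minimum at the reactant end of the path. By bond order is meant the Wiberg bond order in the IAO basis, by charge the IAO charge. We keep our eye on C3 and its two neighbours C4 and C9: 1% into the stretch of the path in which the bonds change, the electronic energy at B3LYP-D3(BJ)/def2-SVP in the gas phase stands at 4.5 kcal/mol above the minimum at the reactant end of the path; C3-C4 is 2.34 Å long (bond order 0.05), C3-C9 is 1.59 Å long (0.85).

Where does the transition state lie? The transition state comes at 48% of the stretch of the path in which the bonds change. The blind forecast that the transition state would be central holds: the two forming and breaking bonds have made 50% of their change in bond order at the transition state, on average: by that measure (under 40% early, over 60% late) it is central; where it lies on the way, in per cent of the stretch, is another measure.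

How high is the climb to it? The calculation gives a barrier in electronic energy above the minimum at the reactant end of the path at ωB97M-V/def2-TZVP//B3LYP-D3(BJ)/def2-SVP in the gas phase that comes to 25.3 kcal/mol. Beside it stands a barrier in electronic energy above the minimum at the reactant end of the path at B3LYP-D3(BJ)/def2-SVP in the gas phase that comes to 21.5 kcal/mol. The blind forecast of 23.0 kcal/mol for the barrier in electronic energy above the minimum at the reactant end of the path at B3LYP-D3(BJ)/def2-SVP in the gas phase lies 1.5 kcal/mol over the calculated value and counts as a hit.

Do the two bonds change together or one after the other? The blind forecast that the two bonds would change together along the path has the numbers leaning against it: they put the breaking of C3-C9 ahead, though not by enough on every measure for a firm call. Bond by bond, C3-C9 reaches half of its change at 42% of the stretch of the path in which the bonds change, and C3-C4 reaches half of its change at 54% of that stretch. As to the shape of the path, the blind forecast that the path would run in one stage holds: along the path the bonds change in one stage.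

We return to C3 and its neighbours C4 and C9: 100% into the stretch of the path in which the bonds change, the electronic energy at B3LYP-D3(BJ)/def2-SVP in the gas phase stands at 3.4 kcal/mol above the minimum at the reactant end of the path; C3-C4 is 1.58 Å long (bond order 0.87), C3-C9 is 2.39 Å long (0.04). At 100% of that stretch the path is not yet at its end: the energy there lies 5.2 kcal/mol above the minimum at the product end of the path. We end with a reaction energy of -1.8 kcal/mol in electronic energy between the minima at the two ends of the path at B3LYP-D3(BJ)/def2-SVP in the gas phase.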